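Before any numbers, I look at what sits where. The step as drawn is `C[B:9](C)[CH2:3]/[CH:5]=[CH:7]\C(F)(F)F>>C[B:9](C)[C@@H:7](C(F)(F)F)[CH:5]=[CH2:3]`. On the left, B9 carries two methyl groups and sits on the methylene end, C3. C3 is joined to C5, and C5 is double-bonded to C7, which bears the trifluoromethyl group. On the right, C7 carries boron, the trifluoromethyl group and C5, and C3 is the end of a terminal double bond. So the B9-C7 bond forms, the B9-C3 bond breaks, C3-C5 rises to a double bond and C5-C7 drops to a single bond.

As drawn, from left to right, this step is a 1,3-borotropic shift of an allylboron compound.

The forecaster reasoned that the empty orbital on boron should keep the shift easy. It reasoned that the trifluoromethyl group would make C7 a poorer partner for boron and push the barrier up. The cis arrangement on the double bond was thought to offset part of that. For the overall change, the forecaster reasoned that trading a primary boron-carbon bond and an internal alkene for a secondary boron-carbon bond and a terminal alkene should cost energy. It expected the carbon bearing the trifluoromethyl group to be a weaker partner for boron. Taking that group off the alkene should give some relief, but the forecaster concluded that the shift would end uphill on balance.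

How high is the climb? For the numbers from here on, unless something else is named, an energy here is an electronic energy at ωB97M-V/def2-TZVP on geometries from B3LYP-D3(BJ)/def2-SVP in the gas phase, and a barrier is counted from the reactant at its lowest located minimum. The calculation gives a barrier of 16.4 kcal/mol in electronic energy above the reactant at its lowest located minimum at ωB97M-V/def2-TZVP//B3LYP-D3(BJ)/def2-SVP in the gas phase. The blind forecast of 15.0 kcal/mol for the barrier in electronic energy above the reactant at its lowest located minimum at ωB97M-V/def2-TZVP//B3LYP-D3(BJ)/def2-SVP in the gas phase was 1.4 kcal/mol too low, which counts as a hit.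

The same saddle point can be priced with other methods on unchanged geometries. With the saddle point and the minima on both sides kept as optimised at B3LYP-D3(BJ)/def2-SVP, the barrier in electronic energy above the reactant at its lowest located minimum in the gas phase comes to 18.2 kcal/mol at B3LYP-D3(BJ)/def2-SVP, 17.7 kcal/mol at B3LYP-D3(BJ)/6-31G(d), 12.5 kcal/mol at M06-2X/6-31G(d), 17.7 kcal/mol at ωB97X-D/def2-TZVP and 16.4 kcal/mol at ωB97M-V/def2-TZVP. Checked one at a time, in electronic energy in the gas phase, the change from B3LYP-D3(BJ)/def2-SVP to B3LYP-D3(BJ)/6-31G(d)//B3LYP-D3(BJ)/def2-SVP moves the barrier, counted from the reactant at its lowest located minimum, by 0.5 kcal/mol, which counts as about the same. Next, in electronic energy in the gas phase, the change from B3LYP-D3(BJ)/def2-SVP to M06-2X/6-31G(d)//B3LYP-D3(BJ)/def2-SVP lowers the barrier, counted from the reactant at its lowest located minimum, by 5.7 kcal/mol. Then, in electronic energy in the gas phase, the change from B3LYP-D3(BJ)/def2-SVP to ωB97X-D/def2-TZVP//B3LYP-D3(BJ)/def2-SVP moves the barrier, counted from the reactant at its lowest located minimum, by 0.5 kcal/mol, which counts as about the same.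

Where does the step lead? The step comes with a reaction energy in electronic energy between the minima at the two ends of the path at B3LYP-D3(BJ)/def2-SVP in the gas phase that comes to -0.2 kcal/mol. It also has a reaction energy in electronic energy between the minima at the two ends of the path at ωB97M-V/def2-TZVP//B3LYP-D3(BJ)/def2-SVP in the gas phase that comes to -0.3 kcal/mol. The shift shows a reaction energy in electronic energy between the separate, relaxed molecules of the two sides at ωB97M-V/def2-TZVP//B3LYP-D3(BJ)/def2-SVP in the gas phase that comes to -1.4 kcal/mol. The blind forecast of 2.0 kcal/mol for the reaction energy in electronic energy between the separate, relaxed molecules of the two sides at ωB97M-V/def2-TZVP//B3LYP-D3(BJ)/def2-SVP in the gas phase was 3.4 kcal/mol too high.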